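`CC(=O)N(C)c1ccc[n:2][c:7]1[N:6]=[N+:4]=[N-:8]>>CC(=O)N(C)c1ccc[n:2]2[c:7]1[n:6][n:4][n:8]2`

`CCc1ccc[n:2][c:7]1[N:6]=[N+:4]=[N-:8]>>CCc1ccc[n:2]2[c:7]1[n:6][n:4][n:8]2`

The two reactions drawn here belong to one class: read from left to right, each is an azide-tetrazole ring closure.

One swap separates the two structures: the acetyl(methyl)amino member carries an acetyl(methyl)amino group on the ring where the ethyl member carries an ethyl group. Everything else is identical. Each reactant is a pyridine with an azide on C7, the ring carbon bonded to the ring nitrogen N2. The azide chain runs N6, N4, N8, with N6 attached to C7 and N8 as the free end. The changed group stands on the other ring neighbour of C7. Note for later: that ring carbon gains and loses no bond, which puts the group next to C7 and two bonds away from N2, the atom that takes the new bond. The step is the same in both members: N8 bonds to the pyridine nitrogen, and N2-N8 forms. That is the one new bond, and nothing breaks as drawn. C7-N6 gains double-bond character. N2, C7, N6, N4 and N8 now make a five-membered ring of four nitrogens and one carbon, the tetrazole, which shares N2 and C7 with the six-membered ring. Each product is this fused pair of rings, still bearing its acetyl(methyl)amino or ethyl group.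

A gap is called only where it is larger than 1.0 kcal/mol; the energies at both levels rest on the geometries optimised at B3LYP-D3(BJ)/def2-SVP; electronic energy and the gas phase apply to every barrier here; both members' barriers are counted from the reactant at its lowest located minimum.

At M06-2X/def2-TZVP one finds a barrier of 23.7 kcal/mol for the acetyl(methyl)amino member and of 22.7 kcal/mol for the ethyl member: 1.0 kcal/mol apart, and so too close to call.

The barriers at ωB97M-V/def2-TZVP are 21.1 kcal/mol for the acetyl(methyl)amino member and 19.3 kcal/mol for the ethyl member; the ethyl member's is the lower by 1.8 kcal/mol.

Going from M06-2X/def2-TZVP to ωB97M-V/def2-TZVP, the barrier of the acetyl(methyl)amino member moves by -2.6 kcal/mol, that of the ethyl member by -3.4 kcal/mol; the ethyl member's barrier less the acetyl(methyl)amino member's makes a gap of -1.0 kcal/mol before the change and of -1.8 kcal/mol after, a move of 0.8 kcal/mol.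

Taking the counted pairs of the class together, 447 pairs of 391 reactions, a gap moves by 0.1 kcal/mol in the median where a barrier moves by 3.5 kcal/mol (sizes alone), and by 0.1 kcal/mol or less in eight pairs of ten; taken over the 62 pairs whose gap is called at M06-2X/def2-TZVP: the same order at ωB97M-V/def2-TZVP in 55, the other order in none, too close to call in 7; the class's count takes in this pair too.

If a further pair of this class is in question, carry the gap over from M06-2X/def2-TZVP to ωB97M-V/def2-TZVP unchanged and allow 0.1 kcal/mol, which covers eight cases of ten; a single barrier is another matter: its median move, 3.5 kcal/mol, is at least twice the gap's, 0.1 kcal/mol; none of these numbers says how accurate either level is.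

This pair's own move of the gap, 0.8 kcal/mol, lies beyond the 0.1 kcal/mol that covers eight cases of ten; too close to call at M06-2X/def2-TZVP, the pair's order is called at ωB97M-V/def2-TZVP: the ethyl member has the lower barrier.

How often such an estimate holds was counted on some computed cases of the class; for further cases it may hold less often.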